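`O=C1CC[N+:5](=[CH2:2])[N-:3]1.C1CC1[CH:6]=[CH2:9]`

Question: how high is the barrier for adding the dipole `[CH2:2]=[N+:5]1CCC(=O)[N-:3]1` to a terminal alkene, and what happens to it when the group on C6 is changed from cyclopropyl to methoxymethyl?

In the dipole, the methylene end C2 is double-bonded to the ring nitrogen N5, which carries the formal positive charge. Its neighbour N3 carries the formal negative charge and is also bonded to the ring carbonyl carbon. The first alkene is `[CH2:9]=[CH:6]C1CC1` and the second is `[CH2:9]=[CH:6]COC`. In each, C6 bears the group and C9 is the terminal methylene. The full reaction of the cyclopropyl member is `O=C1CC[N+:5](=[CH2:2])[N-:3]1.C1CC1[CH:6]=[CH2:9]>>O=C1CC[N:5]2[CH2:2][C@@H:6](C3CC3)[CH2:9][N:3]12`, and that of the methoxymethyl member is `O=C1CC[N+:5](=[CH2:2])[N-:3]1.COC[CH:6]=[CH2:9]>>COC[C@H:6]1[CH2:2][N:5]2CCC(=O)[N:3]2[CH2:9]1`. As drawn, C2-C6 forms and N3-C9 forms, while C2-N5 drops to a single bond and C6-C9 drops to a single bond. The product `O=C1CCN2C[C@@H](C3CC3)CN12` has two five-membered rings that share a nitrogen-nitrogen bond.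

The change therefore sits on an atom that gains a bond. The three-membered ring stands directly on C6 in one member, whereas a methylene links C6 to the ether oxygen in the other.

The forecaster reasoned that this dipole should react more readily with the more electron-rich alkene. It reasoned that the cyclopropyl group should act as a strong donor through its bent ring bonds. The forecaster reasoned that the ether oxygen could not conjugate with the alkene and would exert a mild inductive pull. The forecaster expected the cyclopropyl member to have the lower barrier and put a figure on the gap.

The setting, unless another is named: electronic energy, ωB97M-V/def2-TZVP//B3LYP-D3(BJ)/def2-SVP, the gas phase, with a barrier measured from the separated molecules. The blind forecast that the cyclopropyl member would have the lower barrier does not hold: the barrier in electronic energy above the separated molecules at ωB97M-V/def2-TZVP//B3LYP-D3(BJ)/def2-SVP in the gas phase for the cyclopropyl member, 11.7 kcal/mol, is higher than that for the methoxymethyl member, 8.5 kcal/mol. On the size of the gap, the blind forecast of 2.0 kcal/mol for the gap by which the cyclopropyl member would lie below the other, both barriers taken in electronic energy above the separated molecules at ωB97M-V/def2-TZVP//B3LYP-D3(BJ)/def2-SVP in the gas phase, came out 5.2 kcal/mol too large. From the cyclopropyl member to the other, the barrier in electronic energy above the separated molecules at ωB97M-V/def2-TZVP//B3LYP-D3(BJ)/def2-SVP in the gas phase of the methoxymethyl member lies 3.2 kcal/mol below that of the cyclopropyl member.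

What do the two transition states look like? The bond to ask about is C2-C6, at the carbon that carries the changed group, and then N3-C9, at the terminal carbon. The bond orders are of Wiberg's kind, in the IAO basis and the charges are IAO charges, at B3LYP-D3(BJ)/def2-SVP. The two members are about the same in the C2-C6 distance, the N3-C9 distance, the charge on C2, the charge on N3, the charge on C6 and the charge on C9, all at the transition state. As to the position on the path, the transition state is early in both members.

For the step as a whole, the reaction energy in electronic energy between the separate, relaxed molecules of the two sides at ωB97M-V/def2-TZVP//B3LYP-D3(BJ)/def2-SVP in the gas phase for the cyclopropyl member, -44.5 kcal/mol, is higher than that for the methoxymethyl member, -46.6 kcal/mol. Finally, the barrier in electronic energy above the separated molecules at B3LYP-D3(BJ)/def2-SVP in the gas phase for the cyclopropyl member, 7.6 kcal/mol, is higher than that for the methoxymethyl member, 4.2 kcal/mol.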